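`CO[c:7]1o[cH:9][cH:5][cH:4]1.COC(=O)[CH:1]=[O:2]`

I start with the ring. Six atoms take part: C1, O2, C9, C5, C4, C7. I walk around it. C1 and O2 belong to the aldehyde group of `COC(=O)[CH:1]=[O:2]`. The other four are the ring carbons of `CO[c:7]1[cH:4][cH:5][cH:9]o1`, and C7 is the one that carries the methoxy group.

Now the bonds. C7-C1 forms. C9-O2 forms. That closes the ring. Inside the five-membered ring, C7-C4 drops to a single bond. C5-C9 drops to a single bond. C4-C5 rises to a double bond. C1-O2 drops to a single bond. I check this against the product, `COC(=O)[C@H:1]1[O:2][C@H:9]2[CH:5]=[CH:4][C@:7]1(OC)O2`. Good: C7 and C9 are now bridgeheads, joined by the old ring oxygen on one side and by C4-C5 on the other. The approach is endo, the glyoxylate s-trans.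

So I know what happens. What I still need is a height. How high is the saddle point? And above what? Two molecules come in, so I have to fix a zero. I settle the convention now: unless something else is named, an energy here is an electronic energy at ωB97M-V/def2-TZVP on geometries from B3LYP-D3(BJ)/def2-SVP in the gas phase, and a barrier is counted from the separated molecules.

With that fixed, the calculation gives a barrier in electronic energy above the separated molecules at ωB97M-V/def2-TZVP//B3LYP-D3(BJ)/def2-SVP in the gas phase that comes to 16.4 kcal/mol.

Is there another place to count from? What does the same saddle point look like from there? For the second starting point I get a barrier in electronic energy above the complex of the two partners at ωB97M-V/def2-TZVP//B3LYP-D3(BJ)/def2-SVP in the gas phase that comes to 20.4 kcal/mol. Same saddle point, another number, both correct. I keep them apart.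

How do the two zeros lie at the level of the geometries themselves? There, counted from the complex of the two partners the barrier in electronic energy at B3LYP-D3(BJ)/def2-SVP in the gas phase is 7.5 kcal/mol higher than counted from the separated molecules. One caution: in a basis of this size each partner borrows the other's basis functions once the two are close, which lowers the complex and the transition state by a few kcal/mol against the separated molecules (basis-set superposition).

Now I hold the geometries fixed and change only the level. What does each one say? Side by side, with the saddle point and the minima on both sides kept as optimised at B3LYP-D3(BJ)/def2-SVP, the barrier in electronic energy above the separated molecules in the gas phase comes to 13.9 kcal/mol at B3LYP-D3(BJ)/def2-SVP, 20.3 kcal/mol at B3LYP/6-31G(d), 17.3 kcal/mol at M06-2X/def2-TZVP, 19.7 kcal/mol at ωB97X-D/def2-TZVP and 16.4 kcal/mol at ωB97M-V/def2-TZVP.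

I want the shifts as well, each against the geometry's own level. One at a time. To begin, set against B3LYP-D3(BJ)/def2-SVP, B3LYP/6-31G(d)//B3LYP-D3(BJ)/def2-SVP raises the barrier, counted from the separated molecules, by 6.4 kcal/mol, both in electronic energy in the gas phase. Next one: set against B3LYP-D3(BJ)/def2-SVP, M06-2X/def2-TZVP//B3LYP-D3(BJ)/def2-SVP raises the barrier, counted from the separated molecules, by 3.4 kcal/mol, both in electronic energy in the gas phase. And the third: set against B3LYP-D3(BJ)/def2-SVP, ωB97X-D/def2-TZVP//B3LYP-D3(BJ)/def2-SVP raises the barrier, counted from the separated molecules, by 5.8 kcal/mol, both in electronic energy in the gas phase.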